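Frontier orbital energies are where this case begins, with the two molecules of the step `C[C:4](C)=[N+:9]=[N-:3].C/[CH:2]=[N:1]/C>>C[C:4]1(C)[N:9]=[N:3][N:1](C)[C@@H:2]1C`. Partner A is `C[C:4](C)=[N+:9]=[N-:3]`, which bears N3, C4 and N9, and partner B is `C/[CH:2]=[N:1]/C`, which bears N1 and C2. The calculation places the HOMO of partner A at -5.4 eV at B3LYP-D3(BJ)/def2-SVP and the LUMO of partner A at -1.0 eV at B3LYP-D3(BJ)/def2-SVP. Partner B has the HOMO of partner B at -6.7 eV at B3LYP-D3(BJ)/def2-SVP and the LUMO of partner B at 0.1 eV at B3LYP-D3(BJ)/def2-SVP. Two pairings of a filled orbital with an empty one are open here, and which of them lies closer? Across the two molecules the separations are a gap of 5.5 eV from the HOMO of partner A to the LUMO of partner B at B3LYP-D3(BJ)/def2-SVP and a gap of 5.7 eV from the HOMO of partner B to the LUMO of partner A at B3LYP-D3(BJ)/def2-SVP.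

The step drawn here, read from left to right, is a 1,3-dipolar cycloaddition of a diazo compound to an imine.

The drawn structures fix what has to change. C4 carries two methyl groups and is doubly bonded to N9, which bears the formal positive charge, while N3 at the end of the chain bears the formal negative charge. C2 carries a methyl group and a hydrogen and is doubly bonded to N1, which carries a methyl group. Two bonds form, C4-C2 and N3-N1. The atoms C4, N9, N3, N1 and C2 make up the five-membered ring of the product. C4-N9 drops to a single bond, and C2-N1 drops to a single bond as well. Several questions stay open. How long are the two new bonds at the transition state? How far has each of them come, and what has happened to the bonds of the starting molecules? Does charge pass between the partners, and in which direction?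

The charges are IAO charges and the bond orders are of Wiberg's kind, in the IAO basis, at B3LYP-D3(BJ)/def2-SVP. The optimised saddle point has 2.13 Å for C4-C2 and 2.17 Å for N3-N1 at the transition state. The path ends with C4-C2 measuring 1.55 Å at the product end of the path and N3-N1 measuring 1.37 Å. In terms of bond order, the bond order of C4-C2 at the transition state, 0.43, is larger than that of N3-N1, 0.32. Measured as progress, C4-C2 stands at 44% of its change in bond order at the transition state, and N3-N1 stands at 28% of its change in bond order. Across the pair, the two forming bonds have made 36% of their change in bond order on average. The same structure has a synchronicity of 0.77 at the transition state. The bonds of the starting molecules show a C4-N9 bond order of 1.15 at the transition state, a C2-N1 bond order of 1.51 and an N9-N3 bond order of 2.32. As for the direction of charge, partner A has given up 0.15 e of charge at the transition state, and partner B has taken up 0.15 e of charge at the transition state.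

Where does this structure lie between the reactants and the product? This is an early transition state, and the path runs in one stage.

How high is the climb to it, and where does the step end? The level is ωB97M-V/def2-TZVP//B3LYP-D3(BJ)/def2-SVP in the gas phase and the energies are given in free energy (low modes after Grimme, 1 atm), unless something else is named; a barrier is counted from the separated molecules. The calculation gives a barrier in free energy (low modes after Grimme, 1 atm) above the separated molecules at ωB97M-V/def2-TZVP//B3LYP-D3(BJ)/def2-SVP in the gas phase that comes to 33.3 kcal/mol. The step closes with a reaction energy in free energy (low modes after Grimme, 1 atm) between the separate, relaxed molecules of the two sides at ωB97M-V/def2-TZVP//B3LYP-D3(BJ)/def2-SVP in the gas phase that comes to -13.5 kcal/mol.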